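In `CO[B:4](OC)[CH2:9]/[CH:6]=[CH:8]\C.FC(F)(F)[CH:1]=[O:5]>>CO[B:4](OC)[O:5][C@@H:1](C(F)(F)F)[C@@H:8](C)[CH:6]=[CH2:9]` two bonds have to be made, C8-C1 and B4-O5, and one has to be broken, C9-B4.

The step drawn here, read from left to right, is an allylboration of an aldehyde.

What are the two molecules that meet? The one that carries boron is `CO[B:4](OC)[CH2:9]/[CH:6]=[CH:8]\C`. Its B4 bears two methoxy groups and is bonded to the methylene carbon C9. C9 is bonded to C6, and a double bond joins C6 to C8. C8 carries a methyl group and a hydrogen, and the double bond is drawn cis, with C9 and that methyl group on the same side. The other molecule is `FC(F)(F)[CH:1]=[O:5]`, trifluoroacetaldehyde. Its aldehyde carbon C1 bears a hydrogen and a trifluoromethyl group, and a double bond joins C1 to the oxygen O5.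

What becomes of the other bonds between these atoms? Three of them stay in place and change their order. C6-C9 rises to a double bond. C8-C6 drops to a single bond. O5-C1 drops to a single bond.

What does the product look like? It is `CO[B:4](OC)[O:5][C@@H:1](C(F)(F)F)[C@@H:8](C)[CH:6]=[CH2:9]`. Here B4 bears three oxygens: those of the two methoxy groups, and O5. O5 is bonded to C1, which also bears its hydrogen, its trifluoromethyl group and the new partner C8. C8 bears its methyl group and its hydrogen and is bonded to C6. C6 and C9 now form a vinyl group with C9 as its methylene end. C1 and C8 are both drawn as stereocentres.

Which atoms take part in the change, and what do they carry? Read along the bonds that change, they are C1, O5, B4, C9, C6 and C8. At the saddle point these atoms form a ring of six atoms, in the shape of a chair. On that ring C1 carries the trifluoromethyl group, C8 the methyl group and B4 the two methoxy groups.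

A bond's progress is the share made of its change in Wiberg bond order from end to end of the path; the energies, electronic, in the gas phase, at B3LYP-D3(BJ)/def2-SVP, count from the complex of the two partners. This step's barrier is 8.7 kcal/mol and its reaction energy -43.5 kcal/mol. The saddle point has C8-C1 at 2.44 Å (bond order 0.22), B4-O5 at 1.71 Å (bond order 0.51) and C9-B4 at 1.68 Å (bond order 0.76).

On the mean the three forming and breaking bonds have come 29% of their way at the saddle point; the 67 steps of its class computed alike show a median of 38%, eight of ten between 29% and 45%: this step lies at the lower edge of that span, within a point of its end. Halved at the median of their reaction energies, -36.4 kcal/mol, these steps show a median of 34% at the saddle points of the more downhill half and of 43% in the other half: in this class the bonds have come less far at the saddle points of the more downhill steps; this step is of the more downhill half. The 87 classes computed alike, cut in three by their median reaction energies: in the most downhill third (-107.9 kcal/mol to -31.5 kcal/mol) the classes' saddle points lie at a median of 27%, in the middle third at 39%, in the third at the uphill end (-9.5 kcal/mol to +39.7 kcal/mol) at 51%; this step's class, at -36.4 kcal/mol, is of the first third; for related steps textbooks know this direction, the more downhill the earlier the saddle point, as the Hammond postulate. In this step's class the bonds have come within 9 points of the class's median in eight of ten or more of the steps: so much to allow for on a next step of the class; less far the more downhill that next step is.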